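Which groups sit on the reacting atoms of `N#Cc1ccc([C:3]([CH2:2][CH2:9][CH:5]=[CH2:8])=[CH2:6])cc1>>N#Cc1ccc([C:3](=[CH2:2])[CH2:6][CH2:8][CH:5]=[CH2:9])cc1`? C3 carries the aryl ring, whose para position holds the cyano group, and C5 carries only a hydrogen. C2, C9, C6 and C8 each carry two hydrogens and no other group. What has to change? The bond C8-C6 forms and C9-C2 breaks. C5-C9 rises to a double bond, C2-C3 rises to a double bond, C8-C5 drops to a single bond and C3-C6 drops to a single bond.

As drawn, from left to right, this step is a Cope rearrangement. The molecules on the two sides of this step are the same, though atoms have changed places: the step is degenerate.

At the transition state the reacting atoms form a ring of six atoms, a chair. What should the groups do to the barrier? The forecaster pictured radical-like character at C3 and C5 in the transition state. It reasoned that the aryl ring on C3 would spread that character over the benzene ring. It argued that the cyano group would extend the conjugation further. From this the forecaster concluded that the barrier would lie below that of the parent diene. The forecaster reasoned that the product was the same molecule as the reactant and expected the two ends to lie level.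

Before any height can be named, the terms must be fixed: the level is ωB97M-V/def2-TZVP//B3LYP-D3(BJ)/def2-SVP in the gas phase, the energies are given in electronic energy and a barrier is counted from the reactant at its lowest located minimum, unless something else is named. How high is the saddle point, then? The calculation places it at a barrier of 36.2 kcal/mol at ωB97M-V/def2-TZVP//B3LYP-D3(BJ)/def2-SVP in the gas phase, in electronic energy, above the reactant at its lowest located minimum. The blind forecast of 29.0 kcal/mol for the barrier in electronic energy above the reactant at its lowest located minimum at ωB97M-V/def2-TZVP//B3LYP-D3(BJ)/def2-SVP in the gas phase was 7.2 kcal/mol too low.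

Is that the one number to quote? Zero-point energy is the vibrational energy that a molecule keeps even in its lowest state. With that term included, the saddle point has a barrier of 36.3 kcal/mol at ωB97M-V/def2-TZVP//B3LYP-D3(BJ)/def2-SVP in the gas phase, in electronic energy with zero-point energy, above the reactant at its lowest located minimum. What does enthalpy say? The answer is a barrier of 35.5 kcal/mol at ωB97M-V/def2-TZVP//B3LYP-D3(BJ)/def2-SVP in the gas phase, in enthalpy, above the reactant at its lowest located minimum. Free energy is the next thing to ask about, and here the saddle point has a barrier of 37.6 kcal/mol at ωB97M-V/def2-TZVP//B3LYP-D3(BJ)/def2-SVP in the gas phase, in free energy (harmonic, 1 atm), above the reactant at its lowest located minimum. What of the low modes? Treated separately, they give a barrier of 37.3 kcal/mol at ωB97M-V/def2-TZVP//B3LYP-D3(BJ)/def2-SVP in the gas phase, in free energy (low modes after Grimme, 1 atm), above the reactant at its lowest located minimum. Does the standard state matter? The harmonic treatment now has a barrier of 37.6 kcal/mol at ωB97M-V/def2-TZVP//B3LYP-D3(BJ)/def2-SVP in the gas phase, in free energy (harmonic, 1 M), above the reactant at its lowest located minimum. The treatment of the low modes now has a barrier of 37.3 kcal/mol at ωB97M-V/def2-TZVP//B3LYP-D3(BJ)/def2-SVP in the gas phase, in free energy (low modes after Grimme, 1 M), above the reactant at its lowest located minimum.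

From where is the count made? Taken from the end of the path itself, the count gives a barrier of 36.2 kcal/mol at ωB97M-V/def2-TZVP//B3LYP-D3(BJ)/def2-SVP in the gas phase, in electronic energy, above the minimum at the reactant end of the path.

Where does the step lead? The path closes with a 0.0 kcal/mol reaction energy at ωB97M-V/def2-TZVP//B3LYP-D3(BJ)/def2-SVP in the gas phase, in electronic energy, between the minima at the two ends of the path. The step also has a 0.0 kcal/mol reaction energy at ωB97M-V/def2-TZVP//B3LYP-D3(BJ)/def2-SVP in the gas phase, in electronic energy, between the reactant and the product, each at its lowest located minimum. The geometry method has a 0.0 kcal/mol reaction energy at B3LYP-D3(BJ)/def2-SVP in the gas phase, in electronic energy, between the minima at the two ends of the path. The blind forecast of 0.0 kcal/mol for the reaction energy in electronic energy between the reactant and the product, each at its lowest located minimum at ωB97M-V/def2-TZVP//B3LYP-D3(BJ)/def2-SVP in the gas phase was exactly right, which counts as a hit.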